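`F[B-:5](F)([CH2:3][CH:8]=[CH2:1])[N+:4](C1OCCO1)=[CH2:9]>>F[B:5](F)[N:4](C1OCCO1)[CH2:9][CH2:1][CH:8]=[CH2:3]`

`CC(C)(C)[N+:4]([B-:5](F)(F)[CH2:3][CH:8]=[CH2:1])=[CH2:9]>>CC(C)(C)[N:4]([B:5](F)F)[CH2:9][CH2:1][CH:8]=[CH2:3]`

Read from left to right, both reactions drawn here are of one class: each is a transfer of the allyl group from boron to the imine carbon within the adduct of an allylborane with an imine, over a ring of six, giving an aminoborane.

Common to both reactions is the boron end of the reactant: B5 carries two fluorines and an allyl group with the atoms C3, C8 and C1, and it is bonded to N4, which is joined by a double bond to the methylene carbon C9. B5 bears a formal negative charge and N4 a formal positive one. In the 1,3-dioxolan-2-yl member and the tert-butyl member alike, C1-C9 forms and C3-B5 breaks in the same step, while C8-C3 rises to a double bond, C1-C8 drops to a single bond and N4-C9 drops to a single bond. The six atoms of the ring are C1, C8, C3, B5, N4 and C9. The one group that is changed stands directly on N4, next to C9 and next to B5. In the 1,3-dioxolan-2-yl member it is a five-membered ring with two oxygens, attached through the carbon between them; in the tert-butyl member it is a carbon carrying three methyl groups. Each product has neutral N4 bonded to the difluoroboryl boron B5, to the unchanged group and to a four-carbon chain running through C9, C1 and C8 to a terminal methylene, C3.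

Each structure is optimised at B3LYP-D3(BJ)/def2-SVP, and the harmonic frequencies are computed on it at the same level; the barriers are given at B3LYP-D3(BJ)/def2-SVP, in the gas phase, all of them; gaps of 1.0 kcal/mol or less are left uncalled; a barrier means, for both members, the height above the reactant at its lowest located minimum; 298.15 K and 1 atm, ideal gas, are the conditions of the free energies. Each member's transition state is a boat; the chair paths are not compared here.

In electronic energy, the 1,3-dioxolan-2-yl member has a barrier of 9.7 kcal/mol and the tert-butyl member one of 13.9 kcal/mol: the two lie 4.2 kcal/mol apart, and the 1,3-dioxolan-2-yl member has the lower barrier.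

The barriers in free energy are 12.0 kcal/mol for the 1,3-dioxolan-2-yl member and 15.4 kcal/mol for the tert-butyl member, a gap of 3.4 kcal/mol with the 1,3-dioxolan-2-yl member as the lower.

Between electronic energy and free energy the two barriers move by +2.3 kcal/mol (the 1,3-dioxolan-2-yl member) and +1.5 kcal/mol (the tert-butyl member); the gap between the two, counted as the tert-butyl member's barrier less the 1,3-dioxolan-2-yl member's, changes from +4.2 kcal/mol to +3.4 kcal/mol, by 0.8 kcal/mol.

Across 101 counted pairs of 97 reactions in this class, the median size of a barrier's move is 1.6 kcal/mol, that of a gap's move 0.3 kcal/mol; 0.7 kcal/mol or less is the move of eight gaps in ten; where the gap is called in electronic energy, in 71 pairs, the order holds in free energy in 64, turns in none and is too close to call in 7; this pair is among those counted.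

As for a further pair of this class, take the gap in electronic energy as the estimate of the gap in free energy, usually to within 0.7 kcal/mol; against a gap's 0.3 kcal/mol, a barrier's own median move is 1.6 kcal/mol: twice as much or more; these numbers leave aside how near the harmonic treatment comes to the truth.

This pair's own move of the gap, 0.8 kcal/mol, lies beyond the 0.7 kcal/mol that covers eight cases of ten; the order of the two holds, with the 1,3-dioxolan-2-yl member the lower in electronic energy as in free energy.

How often such an estimate holds was counted on some computed cases of the class; for further cases it may hold less often.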